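What has to be made and broken in `COC(=O)C[C:6](=[O:5])[SiH3:1]>>COC(=O)C[C:6][O:5][SiH3:1]`, and how high is the barrier of that step?

Si1-O5 has to be made and Si1-C6 has to be broken. As drawn, from left to right, this step is a 1,2-shift of silicon from carbon to oxygen in an acylsilane. Let us go through the reactant slowly, reading the chain from the left of the drawing. A methyl group sits on an oxygen, that oxygen sits on the carbonyl carbon of an ester, and this ester carbon is joined to a methylene carbon. The methylene carbon is joined in turn to C6. C6 is a second carbonyl carbon: it has a double bond to O5 and a single bond to Si1, and with the methylene carbon that gives it three neighbours. Si1 carries three hydrogens, and C6 is its one neighbour apart from these. O5 is bonded to C6 alone. The molecule is neutral and has no ring. The reacting atoms are three: Si1, C6 and O5. The ester group is linked to them through the methylene carbon and takes no part in the bond changes as drawn. In the product, Si1-O5 is the new bond, and C6-O5 drops to a single bond. C6 is left with O5 and the methylene carbon: two bonds, no hydrogen and no formal charge, a carbene carbon as drawn. O5 now bears C6 and Si1, and Si1 bears O5 and its three hydrogens.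

Both barriers are electronic energies in the gas phase, counted from the reactant at its lowest located minimum, on geometries from B3LYP-D3(BJ)/def2-SVP. This step's barrier is 39.4 kcal/mol at B3LYP-D3(BJ)/def2-SVP and 32.3 kcal/mol at ωB97M-V/def2-TZVP: it moves by -7.1 kcal/mol. Of its class 81 steps are computed alike: for them that move has a median of -7.1 kcal/mol, and eight of ten lie between -7.7 kcal/mol and -6.7 kcal/mol: this step lies inside that span. For a next step of this class computed alike: add the class's median to the barrier at B3LYP-D3(BJ)/def2-SVP and allow for 0.6 kcal/mol: in eight of ten or more of these steps the sum lay that near the barrier at ωB97M-V/def2-TZVP. For this step the sum is 32.3 kcal/mol and the barrier at ωB97M-V/def2-TZVP 32.3 kcal/mol: 0.0 kcal/mol apart, within the allowance; with nothing added the two barriers lie 7.1 kcal/mol apart; this step is one of the 81 steps counted.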